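`O=c1o[cH:5][cH:6][cH:2][cH:7]1.C1CC1[CH:9]=[CH2:3]>>O=C1O[C@H:5]2[CH:6]=[CH:2][C@@H:7]1[CH2:3][C@H:9]2C1CC1`

`O=c1o[cH:5][cH:6][cH:2][cH:7]1.c1coc([CH:9]=[CH2:3])n1>>O=C1O[C@H:5]2[CH:6]=[CH:2][C@@H:7]1[CH2:3][C@H:9]2c1ncco1`

Each of the two reactions drawn here, read from left to right, is a Diels-Alder reaction of a 2-pyrone with an alkene.

One thing differs between the cyclopropyl member and the oxazol-2-yl member: the group on C9. The cyclopropyl group is a three-membered carbon ring. The oxazol-2-yl group is a five-membered ring holding one oxygen and one nitrogen, attached through the carbon between those two. Everything else in the drawings is shared. The pyrone is a six-membered ring of five carbons and one oxygen, with a carbonyl on a carbon next to that oxygen. Going round from the ring oxygen, the atoms run C5, C6, C2, C7, then the carbonyl carbon. The alkene bond is C3-C9, and C3 is a bare methylene end. In both members, C7-C3 forms and C5-C9 forms. No bond breaks as drawn. C3-C9 drops to a single bond, C6-C5 drops to a single bond, C7-C2 drops to a single bond, and C2-C6 rises to a double bond. The changed group therefore sits directly on a reacting atom, one that gains a new bond. Each product is a bridged bicycle: a new six-membered carbon ring, spanned by the ester link of the old pyrone.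

Each structure is the one optimised at B3LYP-D3(BJ)/def2-SVP, whatever the level of its energy; a barrier means, for both members, the height above the separated molecules; electronic energy and the gas phase apply to every barrier here; which barrier is the lower is said only for gaps over 1.0 kcal/mol. The cyclopropyl member comes to a barrier of 17.6 kcal/mol at B3LYP-D3(BJ)/def2-SVP, the oxazol-2-yl member to one of 15.4 kcal/mol: the oxazol-2-yl member has the lower barrier, by 2.2 kcal/mol. At ωB97M-V/def2-TZVP, the cyclopropyl member has a barrier of 21.5 kcal/mol and the oxazol-2-yl member one of 19.7 kcal/mol: the two lie 1.8 kcal/mol apart, and the oxazol-2-yl member has the lower barrier. Between B3LYP-D3(BJ)/def2-SVP and ωB97M-V/def2-TZVP the two barriers move by +3.9 kcal/mol (the cyclopropyl member) and +4.3 kcal/mol (the oxazol-2-yl member); the gap between the two, counted as the oxazol-2-yl member's barrier less the cyclopropyl member's, changes from -2.2 kcal/mol to -1.8 kcal/mol, by 0.4 kcal/mol. Taking the counted pairs of the class together, 178 pairs of 125 reactions, by size, the median move is 4.4 kcal/mol for a barrier and 0.5 kcal/mol for a gap, and eight gaps of ten move by 1.1 kcal/mol or less; 128 of the pairs have a gap that is called at B3LYP-D3(BJ)/def2-SVP: at ωB97M-V/def2-TZVP the order is kept in 114 of these, turned round in 1 and too close to call in 13; this pair is one of those counted. When a further pair of the class is taken up, what the gap is at B3LYP-D3(BJ)/def2-SVP serves as the estimate at ωB97M-V/def2-TZVP, and eight of ten stay within 1.1 kcal/mol of that; a barrier by itself moves by 4.4 kcal/mol in the median, at least twice as far as a gap (0.5 kcal/mol); none of these numbers says how accurate either level is. Here the gap moves by 0.4 kcal/mol, which is within the allowance of 1.1 kcal/mol; the pair's order holds: the oxazol-2-yl member has the lower barrier at B3LYP-D3(BJ)/def2-SVP and at ωB97M-V/def2-TZVP.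

How often such an estimate holds was counted on some computed cases of the class; for further cases it may hold less often.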